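The question is how high the barrier of this step lies, how long the two changing bonds are at the transition state, and what that transition state looks like: `CC(C)C/[CH:4]=[CH:7]/[CH2:8][N+:9](C)(C)[O-:1]>>CC(C)C[C@H:4]([CH:7]=[CH2:8])[O:1][N:9](C)C`.

The forecaster could see the structures, the bonds that change, the level, the medium and what was asked, and it could see no number of the calculation. The step drawn here, read from left to right, is a [2,3]-Meisenheimer rearrangement of an allylic amine oxide. In the reactant, N9 carries the formal positive charge, two methyl groups and O1, and O1 carries the formal negative charge. C8 links N9 to the double bond C4-C7, and an isobutyl group stands on C4. C4-O1 forms and C8-N9 breaks, while C4-C7 drops to a single bond and C7-C8 rises to a double bond.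

The forecaster reasoned that the reactant was high in energy and that the drive to the neutral product was strongly downhill. The forecaster concluded that the transition state should be early, with the breaking bond only modestly stretched and the forming bond still long. The forecaster reasoned that an anionic oxygen and an already weak carbon-nitrogen bond to the cationic nitrogen should keep the barrier down. It also expected the isobutyl group on C4 to slow the approach of O1 and to raise the barrier a little. That group should also lengthen the forming bond at the saddle point. The forecaster expected C8-N9 to be stretched at the transition state and C4-O1 to stay somewhat longer than C8-N9. The forecaster inferred a figure for the barrier from these points.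

Now the calculation. The level is ωB97M-V/def2-TZVP//B3LYP-D3(BJ)/def2-SVP in the gas phase, the energies are given in electronic energy and a barrier is counted from the reactant at its lowest located minimum, unless something else is named. Between the two ends of the step stands a -12.5 kcal/mol reaction energy between the reactant and the product, each at its lowest located minimum, in electronic energy at ωB97M-V/def2-TZVP//B3LYP-D3(BJ)/def2-SVP in the gas phase. With the saddle point and the minima on both sides kept as optimised at B3LYP-D3(BJ)/def2-SVP, the barrier in electronic energy above the reactant at its lowest located minimum in the gas phase comes to 11.9 kcal/mol at B3LYP-D3(BJ)/def2-SVP, 12.9 kcal/mol at B3LYP/6-31G(d), 16.4 kcal/mol at PBE0-D3(BJ)/def2-TZVP, 20.0 kcal/mol at ωB97X-D/def2-TZVP and 21.0 kcal/mol at ωB97M-V/def2-TZVP. The blind forecast of 21.0 kcal/mol for the barrier in electronic energy above the reactant at its lowest located minimum at ωB97M-V/def2-TZVP//B3LYP-D3(BJ)/def2-SVP in the gas phase proved exactly right, which counts as a hit.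

The optimised saddle point carries a single imaginary frequency of 142i cm-1. The breaking bond starts with C8-N9 at 1.55 Å at the reactant end of the path, and the saddle point has C8-N9 at 2.13 Å at the transition state. The forecast of 2.05 Å for C8-N9 proved 0.08 Å too short, which counts as a hit. The product carries C4-O1 at 1.44 Å at the product end of the path, and the saddle point has C4-O1 at 2.18 Å at the transition state. The forecast of 2.15 Å for C4-O1 proved 0.03 Å too short, which counts as a hit.

How far has the electronic change gone at this point? The bond orders are of Wiberg's kind, in the IAO basis and the charges are IAO charges, at B3LYP-D3(BJ)/def2-SVP. The oxygen has -0.71 e on O1 at the reactant end of the path and -0.49 e on O1 at the transition state. The nitrogen has 0.29 e on N9 at the reactant end of the path and 0.16 e on N9 at the transition state. The saddle point itself shows a bond order of 0.29 for C4-O1 and a bond order of 0.36 for C8-N9. Within the allyl frame it shows a bond order of 1.42 for C7-C8 and a bond order of 1.51 for C4-C7. Counted as progress, C4-O1 has made 29% of its change in bond order, and C8-N9 has made 58% of its change in bond order. The two forming and breaking bonds have made 44% of their change in bond order on average. Along the path C4-O1 lags behind C8-N9. The path runs in two stages through a single transition state, with no minimum between them. The blind forecast that the transition state would be early does not hold: the transition state is central.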